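Two reactions to keep side by side, the trimethylsilyl member, `C[Si](C)(C)[C-:9]([CH:7]=[CH2:3])[N+:8](C)=[CH2:5]>>C[Si](C)(C)[C:9]1=[CH:7][CH2:3][CH2:5][N:8]1C`, and the 4-methoxyphenyl member, `COc1ccc([C-:9]([CH:7]=[CH2:3])[N+:8](C)=[CH2:5])cc1>>COc1ccc([C:9]2=[CH:7][CH2:3][CH2:5][N:8]2C)cc1`. Taken from left to right as drawn, each of the two reactions is a 1,5-electrocyclisation of a C-vinyl azomethine ylide.

The single change between the two structures is the group on C9: a silicon with three methyl groups in the trimethylsilyl member, a benzene ring bonded through one ring carbon in the 4-methoxyphenyl member, with the methoxy group para to that carbon. Everything else in the drawings is shared, so one account does for both. On the left-hand side stands an open chain: C9 carries the formal negative charge and is bonded to C7 and to N8, which carries the formal positive charge. N8 has a double bond to the methylene end C5, and C7 has a double bond to the methylene end C3. On the right-hand side both formal charges are gone and the chain has closed into a five-membered ring with one nitrogen. The new bond is C5-C3, which forms between the two methylene ends. C9-C7 rises to a double bond. N8-C5 drops to a single bond, and C7-C3 drops to a single bond. On both sides the changed group stands on C9, itself an atom whose bond changes; the methoxy group of the 4-methoxyphenyl member is further off, across the benzene ring.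

Two reaction energies within 1.0 kcal/mol of each other are too close to call; otherwise the more negative one is named as the lower; either member's reaction energy is a difference between the reactant and the product, each at its lowest located minimum: right-hand side less left-hand side; the level B3LYP-D3(BJ)/def2-SVP and electronic energy are common to the four reaction energies; the same structures, those optimised in the gas phase, are used in both media. For the reaction energy in the gas phase the calculation returns -41.0 kcal/mol for the trimethylsilyl member and -39.0 kcal/mol for the 4-methoxyphenyl member; the difference comes to 2.0 kcal/mol, and the lower value belongs to the trimethylsilyl member. The reaction energies in a conductor-like polarizable continuum model of toluene are -39.7 kcal/mol (the trimethylsilyl member) and -38.3 kcal/mol (the 4-methoxyphenyl member): the trimethylsilyl member is lower in reaction energy by 1.4 kcal/mol. Run the 4-methoxyphenyl member's reaction forwards and the trimethylsilyl member's backwards, on paper: the energy of that exchange is the 4-methoxyphenyl member's reaction energy less the trimethylsilyl member's. The shifts from the gas phase to the conductor-like model of toluene are +1.3 kcal/mol (the trimethylsilyl member) and +0.7 kcal/mol (the 4-methoxyphenyl member); the difference was +2.0 kcal/mol and becomes +1.4 kcal/mol: a change of 0.6 kcal/mol. From 112 reactions of this class 154 pairs were formed and counted: a pair's difference changes by a median of 0.4 kcal/mol, against 0.8 kcal/mol for a reaction energy alone, both as sizes; in eight pairs out of ten the change is 0.7 kcal/mol or less; a lower member is named in the gas phase in 132 pairs; in the conductor-like model of toluene that member stays lower in 125, gives way in none, and the call is too close in 7; this pair was itself counted for the class. For one more pair from the class, take the difference as it stands in the gas phase and use that value in the conductor-like model of toluene: eight pairs out of ten stay within 0.7 kcal/mol; the ranking is kept in 125 of 132 ranked pairs; one reaction energy alone shifts by 0.8 kcal/mol in the median, at least double the 0.4 kcal/mol of a difference; what is measured is the change of medium, not the error of the continuum model. The rule, applied to this pair, misses by 0.6 kcal/mol, within the 0.7 kcal/mol allowed; in the gas phase as in the conductor-like model of toluene, the lower reaction energy belongs to the trimethylsilyl member.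

How often such an estimate holds was counted on some computed cases of the class; for further cases it may hold less often.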